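Problem. A single molecule falls apart into two: `C[C:9](O)([CH:6]=O)[NH:2][OH:5]>>[H]/[N:2]=[C:9](\C)O.O=[CH:6][OH:5]`. How high is the barrier of this step, and what is its reaction energy? The convention for the answer is as follows: barriers are counted from the reactant as the data set optimised it on its own; unless something else is named they are given in electronic energy, in the gas phase, at B3LYP-D3/TZVP. The saddle point and the energies, at B3LYP-D3/TZVP, come from the RGD1 data set, which assigned the saddle point to this reaction with a trained classifier and reports no path followed from it at a DFT level; ours, on the data set's geometries, are the bond orders and charges, at B3LYP-D3(BJ)/def2-SVP.

Solution. The drawn structures fix the bookkeeping. In the reactant C9 carries a methyl group, a hydroxyl group, the formyl carbon C6 and the nitrogen N2, and N2 carries the hydroxyl oxygen O5. In the products O5 is bonded to C6, which gives formic acid, and N2 is doubly bonded to C9. Three bonds are therefore made or unmade: C6-O5 forms, C9-C6 breaks and N2-O5 breaks. The fourth, C9-N2, rises to a double bond. The atoms C9, C6, O5 and N2 close a ring of four atoms at the saddle point, so the formyl group has to be handed from carbon to oxygen inside that small ring.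

What would one expect from the structures alone? The forecaster reasoned that a four-centre shift should be costly, because the migrating carbon would have to overlap with its old and its new partner at once. It thought that two features should ease the cost: a weak nitrogen-oxygen bond, and a hydroxyl group on C9 that could support positive character there. The forecaster argued that the trade of bonds should release much energy, so that the saddle point would come before bond breaking is advanced. A compact ring was expected, with the forming bond stretched and the breaking carbon-carbon bond expected to be stretched further.

The first question is the height of the climb. The calculation gives a barrier in electronic energy at B3LYP-D3/TZVP in the gas phase (above the reactant as the data set optimised it on its own) that comes to 44.9 kcal/mol. On the barrier: the blind forecast of 38.0 kcal/mol for the barrier in electronic energy at B3LYP-D3/TZVP in the gas phase (above the reactant as the data set optimised it on its own) lies 6.9 kcal/mol under the calculated value.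

The second question is the balance of energy between the two sides. For it the calculation gives a reaction energy in electronic energy at B3LYP-D3/TZVP in the gas phase (between the molecules of the two sides, each as the data set optimised it on its own) that comes to -43.6 kcal/mol. The way back from formic acid and the imidic acid meets an 88.5 kcal/mol reverse barrier in electronic energy at B3LYP-D3/TZVP in the gas phase (above the separate products, each as the data set optimised it on its own).

The third question is the geometry of the four-membered ring. The calculated saddle point has 1.68 Å for C6-O5 and 1.75 Å for C9-C6 and 1.94 Å for N2-O5 at the transition state. On the forming bond: the forecast of 1.85 Å for C6-O5 is 0.17 Å longer than the calculated value. On the breaking carbon-carbon bond: the forecast of 2.10 Å for C9-C6 is 0.35 Å longer than the calculated value.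

The last question is how far each bond has changed in that one picture. For what follows, charges are IAO charges and bond orders are Wiberg bond orders in the IAO basis, at B3LYP-D3(BJ)/def2-SVP on the data set's geometries. The calculation gives a C6-O5 bond order of 0.60 at the transition state and a C9-C6 bond order of 0.61. For the two breaking bonds, the bond order of N2-O5 at the transition state, 0.46, is smaller than that of C9-C6, 0.61. The bond between carbon and nitrogen shows a C9-N2 bond order of 1.22 at the transition state. Expressed as shares of the whole change, C6-O5 has made 54% of its change in bond order, and N2-O5 has made 53% of its change in bond order. For the carbon-carbon bond, C9-C6 has made 34% of its change in bond order. At the formyl carbon: C6-O5 is further along than C9-C6 at the transition state. Over the ring as a whole, the three forming and breaking bonds have made 47% of their change in bond order on average at the transition state, and the transition state is central. The charges at the two ends of the nitrogen-oxygen bond are given as N2 with a charge of -0.21 e at the transition state and O5 with a charge of -0.49 e.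

The answer: a barrier of 44.9 kcal/mol in electronic energy at B3LYP-D3/TZVP in the gas phase (above the reactant as the data set optimised it on its own); a reaction energy of -43.6 kcal/mol in electronic energy at B3LYP-D3/TZVP in the gas phase (between the molecules of the two sides, each as the data set optimised it on its own).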